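Note to self: read the drawing before anything else. In `C[C:10](=[O:4])[CH:6]=[C:7]=[O:9]` a methyl group sits on the carbonyl carbon C10, which also carries the acyl oxygen O4. C10 is tied through C6 to the ketene carbon C7, and C7 carries O9. In `COC[C:1]#[CH:8]` the two alkyne carbons are plainly different: C8 bears only its hydrogen, while C1 bears the methoxymethyl group, with the ether oxygen one carbon away from the triple bond.

The chain from O4 to C7 has two ends and the alkyne has two carbons, and that gives the fork. Both ends get a new bond on both paths, and the two paths differ only in which alkyne carbon goes where. One path is named substituted carbon at ketene carbon: `C[C:10](=[O:4])[CH:6]=[C:7]=[O:9].COC[C:1]#[CH:8]>>COC[c:1]1[c:7](=[O:9])[cH:6][c:10](C)[o:4][cH:8]1`. Here O4-C8 and C7-C1 form, giving `COC[c:1]1[cH:8][o:4][c:10](C)[cH:6][c:7]1=[O:9]`, with the methoxymethyl group on the ring carbon next to C7. The other is named substituted carbon at acyl oxygen: `C[C:10](=[O:4])[CH:6]=[C:7]=[O:9].COC[C:1]#[CH:8]>>COC[c:1]1[o:4][c:10](C)[cH:6][c:7](=[O:9])[cH:8]1`. Here O4-C1 and C7-C8 form, giving `COC[c:1]1[cH:8][c:7](=[O:9])[cH:6][c:10](C)[o:4]1`, with the methoxymethyl group on the ring carbon next to O4. Either product is a six-membered ring with one ring oxygen and one carbonyl group outside the ring.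

The forecaster reasoned that C7 would be the electrophilic end of the chain, and that O4 would close the ring after it. It reasoned that the methoxymethyl group would stabilise positive charge on C1 and make C8 the more nucleophilic carbon. The forecaster judged that C8 would go to C7 and that C1 would take up the charge before O4 closed onto it. The forecaster expected that the substituted carbon at acyl oxygen path would have the lower barrier, and it guessed the size of the gap.

Barriers are counted from the separated molecules; unless something else is named they are given in electronic energy, in the gas phase, at ωB97M-V/def2-TZVP//B3LYP-D3(BJ)/def2-SVP. On the order of the two paths, the blind forecast that the substituted carbon at acyl oxygen path would have the lower barrier holds: the barrier in electronic energy above the separated molecules at ωB97M-V/def2-TZVP//B3LYP-D3(BJ)/def2-SVP in the gas phase on the substituted carbon at acyl oxygen path, 20.0 kcal/mol, is lower than that on the substituted carbon at ketene carbon path, 22.8 kcal/mol. The blind forecast of 2.5 kcal/mol for the gap by which the substituted carbon at acyl oxygen path would lie below the other, both barriers taken in electronic energy above the separated molecules at ωB97M-V/def2-TZVP//B3LYP-D3(BJ)/def2-SVP in the gas phase, came out 0.3 kcal/mol too small, which counts as a hit.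

Now the saddle points themselves, bond by bond. Bond orders are Wiberg bond orders in the IAO basis, at B3LYP-D3(BJ)/def2-SVP. Taking the path that joins C1 to C7, the calculation has lengths of 2.21 Å for O4-C8 and 2.17 Å for C7-C1 at the transition state of the substituted carbon at ketene carbon path, with a synchronicity of 0.71 at the transition state of the substituted carbon at ketene carbon path. At that point, the two forming bonds have made 21% of their change in bond order on average at the transition state of the substituted carbon at ketene carbon path.

Over to the path that joins C8 to C7. The optimised structure has lengths of 2.26 Å for O4-C1 and 2.03 Å for C7-C8 at the transition state of the substituted carbon at acyl oxygen path, with a synchronicity of 0.58 at the transition state of the substituted carbon at acyl oxygen path. Here too the bond orders can be read, and the two forming bonds have made 24% of their change in bond order on average at the transition state of the substituted carbon at acyl oxygen path.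

With both saddle points in view, the substituted carbon at acyl oxygen path is favoured over the substituted carbon at ketene carbon path, of the paths computed. In numbers, the barrier in electronic energy above the separated molecules at ωB97M-V/def2-TZVP//B3LYP-D3(BJ)/def2-SVP in the gas phase of the substituted carbon at acyl oxygen path lies 2.8 kcal/mol below that of the substituted carbon at ketene carbon path.

What sets the two transition states apart? Start with their place along the path: the transition state is early in both paths. Next, the balance between the two new bonds: the synchronicity at the transition state of the substituted carbon at acyl oxygen path, 0.58, is smaller than that at the transition state of the substituted carbon at ketene carbon path, 0.71. Looking at the pair with the acyl oxygen, at the transition state of the substituted carbon at acyl oxygen path, O4-C1 is less advanced than C7-C8. On the bond-order change of the pairs, the mean share of their change in bond order that the two forming bonds have made at the transition state of the substituted carbon at ketene carbon path, 21%, and that at the transition state of the substituted carbon at acyl oxygen path, 24%, are about the same. For the two products, the reaction energy in electronic energy between the separate, relaxed molecules of the two sides at ωB97M-V/def2-TZVP//B3LYP-D3(BJ)/def2-SVP in the gas phase on the substituted carbon at ketene carbon path, -59.8 kcal/mol, and that on the substituted carbon at acyl oxygen path, -59.1 kcal/mol, are about the same. Another pair of barriers to keep in these notes: the barrier in electronic energy above the separated molecules at B3LYP-D3(BJ)/def2-SVP in the gas phase on the substituted carbon at ketene carbon path, 14.1 kcal/mol, is higher than that on the substituted carbon at acyl oxygen path, 11.8 kcal/mol.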